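The reactant `C[N:7]1C[C:6](O)=[C:1](O)[C:5]1=[O:4]` is a five-membered ring in which N7 carries a methyl group and is bonded to the carbonyl carbon C5 on one side and to a methylene group on the other. C5 bears the oxygen O4 and is joined to C1. C1 carries a hydroxy group and is drawn with a double bond to C6, which carries a second hydroxy group and is joined to the methylene carbon. In the product `C[N:7]1C[C@@:6]1(O)[C:1](O)=[C:5]=[O:4]` the nitrogen sits in a three-membered ring made of N7, the methylene carbon and C6, and the chain from C1 through C5 to O4 is drawn with two cumulated double bonds. Two bonds to nitrogen must therefore change: N7-C6 forms and N7-C5 breaks. Of the carbon-carbon bonds, C1-C6 drops to a single bond and C5-C1 rises to a double bond. The reacting atoms N7, C6, C1 and C5 form a ring of four atoms at the transition state.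

From the structures alone, the forecaster reasoned that the product should stand well above the reactant, since it would hold a small ring and a ketene and would have lost the amide conjugation. The forecaster argued that a shift of nitrogen across three carbons would have no good orbital pathway, so it expected a very high barrier. The forecaster thought that the hydroxy groups would make C6 a poor place for nitrogen to attack. It therefore expected the bond from nitrogen to the carbonyl carbon to stretch ahead of the ring closure. Such staggered timing should, in the forecaster's view, give a path with one transition state but two recognizable stages. A product so high in energy should also mean a late transition state that would look like the product.

Two conventions come first. For the energies, barriers are counted from the minimum at the reactant end of the path; unless something else is named they are given in electronic energy, in the gas phase, at B3LYP-D3(BJ)/def2-SVP. For the bonds, the charges are IAO charges and the bond orders are of Wiberg's kind, in the IAO basis.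

The place to look in the middle of the path is the pair of bonds at nitrogen: 50% into the stretch of the path in which the bonds change, the electronic energy at B3LYP-D3(BJ)/def2-SVP in the gas phase stands at 75.6 kcal/mol above the minimum at the reactant end of the path; N7-C6 is 1.98 Å long (bond order 0.26), N7-C5 is 1.57 Å long (0.79). The top of the path comes next, where the calculation gives an 81.2 kcal/mol barrier in electronic energy above the minimum at the reactant end of the path at B3LYP-D3(BJ)/def2-SVP in the gas phase. On the same geometry the calculation gives a 79.8 kcal/mol barrier in electronic energy above the minimum at the reactant end of the path at ωB97M-V/def2-TZVP//B3LYP-D3(BJ)/def2-SVP in the gas phase. On the height, the blind forecast of 55.0 kcal/mol for the barrier in electronic energy above the minimum at the reactant end of the path at B3LYP-D3(BJ)/def2-SVP in the gas phase came out 26.2 kcal/mol too low. Where does this top lie among the bond changes? On the position, the blind forecast that the transition state would be late does not hold: judged by how far the bond changes have come, the transition state is central.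

What remains is to see where nitrogen stands once the three-membered ring is closed and the carbonyl carbon has been released. At the product end, 100% into the stretch of the path in which the bonds change, the electronic energy at B3LYP-D3(BJ)/def2-SVP in the gas phase stands at 71.2 kcal/mol above the minimum at the reactant end of the path; N7-C6 is 1.46 Å long (bond order 0.90), N7-C5 is 2.43 Å long (0.08). On the sequence of the two bonds at nitrogen, the blind forecast that N7-C5 would change before N7-C6 along the path stays open: the calculation does not settle it. On the shape of the path, the forecast that the path would run in two stages does not hold: the path runs in one stage.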